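Let us put the step on the board, `C/[N+:4]([CH2-:1])=[CH:5]/[C:3](C)=O.CO[C:8](C)=[CH2:9]>>CO[C@@:8]1(C)[CH2:1][N:4](C)[C@H:5]([C:3](C)=O)[CH2:9]1`, and start with the bonds. Two have to be made: C5-C9 forms, and C1-C8 forms. None has to break outright, though C9-C8 and N4-C5 each drop to a single bond. The step drawn here, read from left to right, is a 1,3-dipolar cycloaddition of an azomethine ylide to an alkene.

Now the atoms at the reacting ends. In the ylide `[CH2-:1]/[N+:4](C)=[CH:5]\[C:3](C)=O`, N4 carries the positive formal charge and a methyl group, C1 is a methylene end with the negative formal charge, and C5 carries the acetyl group, joined through C3. In the alkene `[CH2:9]=[C:8](C)OC`, C8 carries a methoxy group and a methyl group, and C9 is a methylene end. Join the two and a five-membered ring closes through C1, N4, C5, C9 and C8, which gives `CO[C@]1(C)C[C@@H](C(C)=O)N(C)C1`.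

We have one saddle point to talk about, the exo one, with the acetyl carbonyl group s-cis to the reacting N4-C5 double bond. It and the minima on both sides are optimised at B3LYP-D3(BJ)/def2-SVP, and every other level here is a single point on those geometries. How high does this saddle point stand? What number does each of the other levels put on it, and how far is that number from the one at the level of the geometry?

A convention before any number: unless something else is named, an energy here is an electronic energy at B3LYP-D3(BJ)/def2-SVP in the gas phase and a barrier is counted from the separated molecules. Our reference entry is a barrier that comes to 9.0 kcal/mol above the separated molecules, in electronic energy at B3LYP-D3(BJ)/def2-SVP in the gas phase. Beside it we write a barrier that comes to 19.9 kcal/mol above the separated molecules, in electronic energy at B3LYP/def2-SVP//B3LYP-D3(BJ)/def2-SVP in the gas phase. Next on the board comes a barrier that comes to 11.3 kcal/mol above the separated molecules, in electronic energy at ωB97X-D/def2-SVP//B3LYP-D3(BJ)/def2-SVP in the gas phase. We add a barrier that comes to 11.8 kcal/mol above the separated molecules, in electronic energy at PBE0-D3(BJ)/def2-TZVP//B3LYP-D3(BJ)/def2-SVP in the gas phase. Then there is a barrier that comes to 13.6 kcal/mol above the separated molecules, in electronic energy at ωB97M-V/def2-TZVP//B3LYP-D3(BJ)/def2-SVP in the gas phase. The list ends with a barrier that comes to 11.9 kcal/mol above the separated molecules, in electronic energy at M06-2X/6-311+G(d,p)//B3LYP-D3(BJ)/def2-SVP in the gas phase.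

Now the reaction energies, in the same sequence of levels. We open with a reaction energy that comes to -43.8 kcal/mol between the separate, relaxed molecules of the two sides, in electronic energy at B3LYP-D3(BJ)/def2-SVP in the gas phase. Next comes a reaction energy that comes to -34.3 kcal/mol between the separate, relaxed molecules of the two sides, in electronic energy at B3LYP/def2-SVP//B3LYP-D3(BJ)/def2-SVP in the gas phase. Then we note a reaction energy that comes to -54.2 kcal/mol between the separate, relaxed molecules of the two sides, in electronic energy at ωB97X-D/def2-SVP//B3LYP-D3(BJ)/def2-SVP in the gas phase. Beside that stands a reaction energy that comes to -46.8 kcal/mol between the separate, relaxed molecules of the two sides, in electronic energy at PBE0-D3(BJ)/def2-TZVP//B3LYP-D3(BJ)/def2-SVP in the gas phase. There is also a reaction energy that comes to -50.0 kcal/mol between the separate, relaxed molecules of the two sides, in electronic energy at ωB97M-V/def2-TZVP//B3LYP-D3(BJ)/def2-SVP in the gas phase. The column ends with a reaction energy that comes to -48.8 kcal/mol between the separate, relaxed molecules of the two sides, in electronic energy at M06-2X/6-311+G(d,p)//B3LYP-D3(BJ)/def2-SVP in the gas phase.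

Now we set the barriers against the level of the geometry, once more in that sequence. What does the dispersion term do to this barrier? At B3LYP-D3(BJ)/def2-SVP, in electronic energy, the D3(BJ) dispersion term lowers the barrier, counted from the separated molecules, by 10.9 kcal/mol. On the next line, from B3LYP-D3(BJ)/def2-SVP to ωB97X-D/def2-SVP//B3LYP-D3(BJ)/def2-SVP the barrier, counted from the separated molecules, rises by 2.3 kcal/mol; both barriers are in electronic energy in the gas phase. One line down, from B3LYP-D3(BJ)/def2-SVP to PBE0-D3(BJ)/def2-TZVP//B3LYP-D3(BJ)/def2-SVP the barrier, counted from the separated molecules, rises by 2.8 kcal/mol; both barriers are in electronic energy in the gas phase. Below that, from B3LYP-D3(BJ)/def2-SVP to ωB97M-V/def2-TZVP//B3LYP-D3(BJ)/def2-SVP the barrier, counted from the separated molecules, rises by 4.6 kcal/mol; both barriers are in electronic energy in the gas phase. And on the bottom line of the board, from B3LYP-D3(BJ)/def2-SVP to M06-2X/6-311+G(d,p)//B3LYP-D3(BJ)/def2-SVP the barrier, counted from the separated molecules, rises by 2.9 kcal/mol; both barriers are in electronic energy in the gas phase. Endo and exo go by the alkene's methyl group here, and not by its ether group.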